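The question: which bonds change in this step, and what barrier does the calculation give for it? The step as drawn is `C=[C:9]1[O:8][C:4](=O)[C@:2]1(C)C(=O)C(F)(F)F>>C=[C:9]=[C:2](C)C(=O)C(F)(F)F.O=[C:4]=[O:8]`. C2 carries a methyl group and a carbonyl group bearing a trifluoromethyl group, and its two remaining bonds go to C4 and C9. As drawn, from left to right, this step is a loss of carbon dioxide from a 4-alkylidene beta-lactone to an allene. The reactant holds a four-membered ring of three carbons and one oxygen. C4 is the ring's carbonyl carbon, bonded to O8, the ring oxygen. C9 stands between O8 and C2 and carries a methylene group by a double bond. Two ring bonds break, C2-C4 and O8-C9, which share no atom. C4-O8 rises to a double bond, and C4 is the central atom of carbon dioxide. C2-C9 rises to a double bond, and C9, now doubly bonded to C2 and to its methylene carbon, is the central atom of the allene. Measured from the reactant at its lowest located minimum, the two barriers share one level, B3LYP-D3(BJ)/def2-SVP in the gas phase, which also gave geometries and harmonic frequencies; in this class one molecule passes through the saddle point. No vibration is ever at rest; what all of them keep at absolute zero is the zero-point energy, and its change enters the barrier. For this step the calculation gives 40.6 kcal/mol in electronic energy and 37.6 kcal/mol with zero-point energy: its correction is -3.0 kcal/mol. Among 60 steps of this class the correction runs from -3.3 kcal/mol to -2.7 kcal/mol in four cases of five, with -3.0 kcal/mol as its median; the step told here lies inside that range. A margin of 0.3 kcal/mol around the electronic barrier less 3.0 kcal/mol took in at least four in five of these steps: keep it for a further step. 40.6 kcal/mol less 3.0 kcal/mol leaves 37.6 kcal/mol; computed: 37.6 kcal/mol; the gap, 0.0 kcal/mol, lies inside the margin.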